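Look at the two structures with me, `C[O:6][CH2:4][CH:7](C)[OH:3]` and `C[O:6][CH:7](C)[CH2:4][OH:3]`, and begin where the forecaster began. The forecaster pictured a swap of two oxygen groups between neighbouring carbons. You can read the bookkeeping off the drawing. C7-O3 breaks and C4-O3 forms. C4-O6 breaks and C7-O6 forms. The carbon-carbon link between C4 and C7 stays as drawn, and no proton moves.

What would that cost? The forecaster reasoned that each oxygen would have to give up a strong bond and slide across to the next carbon. It reasoned that oxygen lone pairs should bridge two carbons poorly. The forecaster thought that the methyl group on C7 and the methoxy oxygen could give some help. It reasoned that the two oxygen groups should be alike as donors, so that neither part of the swap would run away from the other. The barrier was expected to be a costly one.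

Where would the saddle point sit? The forecaster argued that reactant and product should lie close in energy, so the transition state should be central. The two partial bonds at C4 were expected to be about equally stretched. The forecaster guessed that the forming bond to O3 would be the slightly shorter of the pair.

Now to the calculation, geometry first. The reacting atoms C4, C7, O3 and O6 form a ring of four atoms at the saddle point, and the optimised structure has a single imaginary frequency of 860i cm-1. How long is the new bond at C4? The starting ether bond shows a C4-O6 distance of 1.41 Å at the reactant end of the path, which gives you a scale. The optimised saddle point has a C4-O3 distance of 1.88 Å at the transition state. The forecast of 1.96 Å for C4-O3 came out 0.08 Å too long, which counts as a hit. Its partner on the same carbon is the methoxy bond, and there you find a C4-O6 distance of 1.95 Å. On that distance, the forecast of 1.99 Å for C4-O6 came out 0.04 Å too long, which counts as a hit.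

How far have the bonds come? A word on definitions: the charges are IAO charges and the bond orders are of Wiberg's kind, in the IAO basis, at B3LYP-D3(BJ)/def2-SVP. By that measure C4-O3 has covered 43% of the way to its product bond order at the transition state, and C4-O6 has covered 64% of the way to its product bond order. Over the whole ring, the four forming and breaking bonds have made 50% of their change in bond order on average. As to the position of the saddle point, the blind forecast that the transition state would be central holds: this is a central transition state.

How high is the climb? You need the convention: barriers are counted from the minimum at the reactant end of the path; unless something else is named they are given in electronic energy, in the gas phase, at M06-2X/def2-TZVP//B3LYP-D3(BJ)/def2-SVP. The two ends of the path are linked by a reaction energy in electronic energy between the minima at the two ends of the path at M06-2X/def2-TZVP//B3LYP-D3(BJ)/def2-SVP in the gas phase that comes to 0.5 kcal/mol. For the climb itself the calculation finds a barrier of 93.5 kcal/mol in electronic energy above the minimum at the reactant end of the path at M06-2X/def2-TZVP//B3LYP-D3(BJ)/def2-SVP in the gas phase. The height, then: the blind forecast of 63.0 kcal/mol for the barrier in electronic energy above the minimum at the reactant end of the path at M06-2X/def2-TZVP//B3LYP-D3(BJ)/def2-SVP in the gas phase came out 30.5 kcal/mol too low.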